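`C[CH:3](C)[S:2][S@@:7](C)=[O:6]`

We begin with a ring of five atoms, C3, S2, S7, O6 and H3, and to see it we write the whole step on the board: `C[CH:3](C)[S:2][S@@:7](C)=[O:6]>>C[C:3](C)=[S:2].C[S:7][OH:6]`. As drawn, from left to right, this step is a syn elimination of a thiosulfinate over five centres, giving a thiocarbonyl compound and a sulfenic acid.

Let us walk around that ring. C3 carries two methyl groups and H3, and it is bonded to S2. S2 is bonded to S7, and S7 carries a methyl group and O6. To reach the right-hand side, three drawn bonds have to change: H3-O6 forms, H3-C3 breaks and S2-S7 breaks. C3-S2 rises to a double bond, which gives us `CC(C)=S`. S7-O6 drops to a single bond, and S7 keeps its methyl group in `CSO`.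

Now we can put our questions. How high is the saddle point of this ring? From which point on the energy surface do we start counting? And what happens to the figure when we keep the geometries and change the method of calculating the energy?

We need a convention before we talk about energies: the level is ωB97M-V/def2-TZVP//B3LYP-D3(BJ)/def2-SVP in the gas phase and the energies are given in electronic energy, unless something else is named; a barrier is counted from the reactant at its lowest located minimum. For this step, the calculation gives a 29.3 kcal/mol barrier in electronic energy above the reactant at its lowest located minimum at ωB97M-V/def2-TZVP//B3LYP-D3(BJ)/def2-SVP in the gas phase.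

Where does the count start? One molecule stands on the left of the arrow, which leaves us with the reactant alone. The minimum at the reactant end of the path is a starting point of its own, and from it the same saddle point carries a 28.3 kcal/mol barrier in electronic energy above the minimum at the reactant end of the path at ωB97M-V/def2-TZVP//B3LYP-D3(BJ)/def2-SVP in the gas phase.

Next we keep every geometry as it is and go through the levels. The barrier in electronic energy above the reactant at its lowest located minimum in the gas phase, always with the saddle point and the minima on both sides as optimised at B3LYP-D3(BJ)/def2-SVP, comes to 16.3 kcal/mol at B3LYP-D3(BJ)/def2-SVP, 20.1 kcal/mol at B3LYP-D3(BJ)/6-31G(d), 21.0 kcal/mol at M06-2X/6-311+G(d,p), 26.1 kcal/mol at PBE0-D3(BJ)/def2-TZVP and 29.3 kcal/mol at ωB97M-V/def2-TZVP. Let us take the shifts one at a time, each measured against the level of the geometries themselves. For the first comparison, in electronic energy in the gas phase, the change from B3LYP-D3(BJ)/def2-SVP to B3LYP-D3(BJ)/6-31G(d)//B3LYP-D3(BJ)/def2-SVP raises the barrier, counted from the reactant at its lowest located minimum, by 3.8 kcal/mol. For the second, in electronic energy in the gas phase, the change from B3LYP-D3(BJ)/def2-SVP to M06-2X/6-311+G(d,p)//B3LYP-D3(BJ)/def2-SVP raises the barrier, counted from the reactant at its lowest located minimum, by 4.7 kcal/mol. And for the third, in electronic energy in the gas phase, the change from B3LYP-D3(BJ)/def2-SVP to PBE0-D3(BJ)/def2-TZVP//B3LYP-D3(BJ)/def2-SVP raises the barrier, counted from the reactant at its lowest located minimum, by 9.8 kcal/mol.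

Where does the step lead? The step has a reaction energy in electronic energy between the minima at the two ends of the path at ωB97M-V/def2-TZVP//B3LYP-D3(BJ)/def2-SVP in the gas phase that comes to 8.9 kcal/mol. It also has a reaction energy in electronic energy between the minima at the two ends of the path at B3LYP-D3(BJ)/def2-SVP in the gas phase that comes to -0.3 kcal/mol.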